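Look at the board, everyone: `N#CC[C@H:4]([CH:6]=[CH2:5])[S:8][C:3]#[N:7]>>N#CC/[CH:4]=[CH:6]/[CH2:5][N:7]=[C:3]=[S:8]`. The forecaster thought of one cyclic shift on seeing these two structures. What would that shift look like? Six atoms would come into a ring: C4, C6, C5, N7, C3 and S8.

Now read the drawing. On the left, S8 is bonded to C4, C3 joins S8 and carries a triple bond to N7, and C6 and C5 share the double bond at the end of the chain. On the right, N7 is bonded to C5, and C4 and C6 share the double bond. So N7-C5 forms and S8-C4 breaks, while C4-C6 rises to a double bond and C6-C5 drops to a single bond. C3-S8 rises to a double bond too, and N7-C3 drops from a triple to a double bond. As drawn, from left to right, this step is a [3,3]-sigmatropic rearrangement of an allylic cyanate or thiocyanate to an isocyanate or isothiocyanate.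

What should all this cost? The forecaster reasoned that the barrier should come from stretching the carbon-sulfur bond and bending the allyl fragment into the ring. And the cyanomethyl group on C4? The forecaster judged its net effect to be near neutral. It guessed a figure for the barrier from that cost. What about the shape of the saddle? The forecaster argued that a ring of six atoms should need both partial bonds well developed, and that this would make the transition state central. It expected S8-C4 to be stretched but unbroken, and it expected N7-C5 to be still long. It guessed a figure for each.

Now turn to the calculation, bond by bond. Take the bond that breaks. You begin with S8-C4 at 1.89 Å at the reactant end of the path, and you arrive at S8-C4 at 2.58 Å at the transition state. The forecast of 2.55 Å for S8-C4 turned out 0.03 Å too short, which counts as a hit.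

Turn to the new bond. The optimised structures give N7-C5 at 1.43 Å at the product end of the path and N7-C5 at 2.17 Å at the transition state. On this second length, the forecast of 2.20 Å for N7-C5 turned out 0.03 Å too long, which counts as a hit.

How far have these two bonds come? For the scale, the bond orders are of Wiberg's kind, in the IAO basis and the charges are IAO charges, at B3LYP-D3(BJ)/def2-SVP. S8-C4 has covered 64% of the way to its product bond order at the transition state. N7-C5 has covered 29% of the way to its product bond order. S8-C4 is further along than N7-C5 at the transition state. On average the two forming and breaking bonds stand at 47% of their change in bond order at the transition state, and the calculation reports a synchronicity of 0.62 at the transition state. The path has a single stage. As for the look of this structure, the blind forecast that the transition state would be central holds: the saddle point is central.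

What of the remaining bonds in the ring? You read C3-S8 with a bond order of 1.50 at the transition state, C4-C6 with a bond order of 1.49 and C6-C5 with a bond order of 1.46. The cyano end shows N7-C3 with a bond order of 2.42.

Where does the charge sit? The sulfur carries a charge of 0.21 e on S8 at the reactant end of the path, set beside a charge of -0.01 e on S8 at the transition state. The nitrogen carries a charge of -0.22 e on N7 at the reactant end of the path, set beside a charge of -0.29 e on N7 at the transition state.

That leaves the energies. For these, unless something else is named, an energy here is a free energy (harmonic, 1 M) at ωB97M-V/def2-TZVP on geometries from B3LYP-D3(BJ)/def2-SVP in the gas phase and a barrier is counted from the reactant at its lowest located minimum. Compare the two ends of the path and you have a reaction energy that comes to -5.7 kcal/mol in free energy (harmonic, 1 M) between the reactant and the product, each at its lowest located minimum at ωB97M-V/def2-TZVP//B3LYP-D3(BJ)/def2-SVP in the gas phase.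

And how high is the climb? With the saddle point and the minima on both sides kept as optimised at B3LYP-D3(BJ)/def2-SVP, the barrier in free energy (harmonic, 1 M) above the reactant at its lowest located minimum in the gas phase comes to 18.0 kcal/mol at B3LYP-D3(BJ)/def2-SVP, 17.0 kcal/mol at B3LYP-D3(BJ)/6-31G(d), 18.7 kcal/mol at B3LYP-D3(BJ)/def2-TZVP, 25.3 kcal/mol at M06-2X/6-311+G(d,p) and 26.7 kcal/mol at ωB97M-V/def2-TZVP. The blind forecast of 25.0 kcal/mol for the barrier in free energy (harmonic, 1 M) above the reactant at its lowest located minimum at ωB97M-V/def2-TZVP//B3LYP-D3(BJ)/def2-SVP in the gas phase turned out 1.7 kcal/mol too low, which counts as a hit.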